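Read the groups off first, straight from `O=[C:2]=[C:6](Cl)Cl.CC(C)(CC#N)[C:9]#[CH:5]>>CC(C)(CC#N)[C:9]1=[CH:5][C:2](=O)[C:6]1(Cl)Cl`. C6 carries two chlorines and is drawn double to C2, and C2 carries the oxygen. On the other partner, C9 and C5 are the two alkyne carbons: C5 is the terminal one with its hydrogen, and C9 bears a quaternary carbon with two methyl groups and a methylene that leads on to the cyano group. The chlorines, the methyl groups and the cyano group keep their connections from left to right.

The step drawn here, read from left to right, is a [2+2] cycloaddition of a ketene with an alkyne to a cyclobutenone.

Two bonds form: C6-C9 joins the dichlorinated carbon to the substituted alkyne carbon, and C2-C5 joins the carbon bearing oxygen to the terminal alkyne carbon. C6-C2 drops to a single bond. C5-C9 is drawn triple on the left and double on the right. Read around the product, the four carbons C9, C5, C2 and C6 make a four-membered ring, with the oxygen still on C2 and both chlorines still on C6.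

The saddle point and the minima on both sides were optimised at B3LYP-D3(BJ)/def2-SVP; every other level here is a single point on those geometries. What I want to pin down for later: how high is this saddle point at the level where it was found? What do the other levels give for the very same saddle point? And how large is each difference, taken against the geometry's own level?

The setting, unless another is named: electronic energy, B3LYP-D3(BJ)/def2-SVP, the gas phase, with a barrier measured from the separated molecules. The calculation puts the saddle point at a barrier of 8.0 kcal/mol above the separated molecules, in electronic energy at B3LYP-D3(BJ)/def2-SVP in the gas phase.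

Now keep the saddle point and its minima as they are and swap the level. The first single point gives a barrier of 15.2 kcal/mol above the separated molecules, in electronic energy at B3LYP/6-31G(d)//B3LYP-D3(BJ)/def2-SVP in the gas phase. The second gives a barrier of 5.5 kcal/mol above the separated molecules, in electronic energy at PBE0-D3(BJ)/def2-SVP//B3LYP-D3(BJ)/def2-SVP in the gas phase. The third stands at a barrier of 12.4 kcal/mol above the separated molecules, in electronic energy at M06-2X/6-311+G(d,p)//B3LYP-D3(BJ)/def2-SVP in the gas phase.

Now the reaction energies, for the minima on the two sides. For the step as drawn, the calculation arrives at a reaction energy of -60.2 kcal/mol between the separate, relaxed molecules of the two sides, in electronic energy at B3LYP-D3(BJ)/def2-SVP in the gas phase. The first single point has a reaction energy of -52.0 kcal/mol between the separate, relaxed molecules of the two sides, in electronic energy at B3LYP/6-31G(d)//B3LYP-D3(BJ)/def2-SVP in the gas phase. The second comes out with a reaction energy of -68.9 kcal/mol between the separate, relaxed molecules of the two sides, in electronic energy at PBE0-D3(BJ)/def2-SVP//B3LYP-D3(BJ)/def2-SVP in the gas phase. The third gives a reaction energy of -56.6 kcal/mol between the separate, relaxed molecules of the two sides, in electronic energy at M06-2X/6-311+G(d,p)//B3LYP-D3(BJ)/def2-SVP in the gas phase.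

Back to the saddle point for the differences, in the same order of levels, each against the geometry's own level. In electronic energy in the gas phase, the change from B3LYP-D3(BJ)/def2-SVP to B3LYP/6-31G(d)//B3LYP-D3(BJ)/def2-SVP raises the barrier, counted from the separated molecules, by 7.2 kcal/mol. For the second single point, in electronic energy in the gas phase, the change from B3LYP-D3(BJ)/def2-SVP to PBE0-D3(BJ)/def2-SVP//B3LYP-D3(BJ)/def2-SVP lowers the barrier, counted from the separated molecules, by 2.5 kcal/mol. And for the third, in electronic energy in the gas phase, the change from B3LYP-D3(BJ)/def2-SVP to M06-2X/6-311+G(d,p)//B3LYP-D3(BJ)/def2-SVP raises the barrier, counted from the separated molecules, by 4.4 kcal/mol.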